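Two bonds are in question in `c1(Cc2ccccc2)c[c:1]([O-:8])no1.c1([CH2:6][Br:3])ccc(cc1)F>>c1c(cccc1)Cc1on[c:1](c1)[O:8][CH2:6]c1ccc(F)cc1.[Br-:3]`: O8-C6 forms and C6-Br3 breaks. What happens here is an SN2 attack on an alkyl halide by an aryloxide.

The substrate is built on a five-membered ring that holds adjacent oxygen and nitrogen atoms. O8 carries the formal negative charge and sits on the ring carbon C1, which is bonded to the ring nitrogen. A benzyl group stands on the ring carbon next to the ring oxygen. In the fluorobenzyl bromide, C6 is a methylene carbon that bears Br3 and a benzene ring with fluorine para to C6. In the products, Br3 appears as bromide, and the new ether carries no formal charge.

Several matters are open. How long are the two reacting bonds at the saddle point, what bond orders do they carry there, and which partner gives up electrons? Two distances give the scale: the computation finds C6-Br3 of length 1.99 Å at the reactant end of the path, and O8-C6 measuring 1.47 Å at the path's product end. For the saddle point itself, it places O8-C6 at 2.10 Å and C6-Br3 at 2.46 Å in the transition state.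

For a measure of bonding at that geometry, note that Wiberg bond orders and charges stem from GFN2-xTB. The computed structure shows an O8-C6 bond order of 0.28 at the saddle point beside a C6-Br3 bond order of 0.49. O8 is also bonded to C1, and O8-C1 is drawn as a single bond on both sides of the reaction. What does the computed bond order say of it? The saddle point shows an O8-C1 bond order of 1.32.

Which partner supplies electrons to the other? The substrate has given up charge at the saddle point, and the fluorobenzyl bromide has taken up charge at the transition state.

Energies and coordinates rest on the neural network potential OrbMol v2. As to energies, gas-phase electronic energy is meant, measured from the two partners' complex, where nothing else is named. How high is the step? The calculation shows a barrier of 10.8 kcal/mol. A single initial conformer underlies the barrier. The potential imitates ωB97M-V/def2-TZVPD.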